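At the reactant end of the path, before any bond has started to change, two separate molecules are present as a complex of partners: the azine `C[c:7]1[n:3][cH:6][cH:1][n:5][n:9]1` and the alkene `COC(=O)[C:4](OC(C)=O)=[CH2:10]`. The step as drawn is `C[c:7]1[n:3][cH:6][cH:1][n:5][n:9]1.COC(=O)[C:4](OC(C)=O)=[CH2:10]>>COC(=O)[C@:4]1(OC(C)=O)[C@:7]2(C)[N:3]=[CH:6][C@@H:1]([N:5]=[N:9]2)[CH2:10]1`. The step drawn here, read from left to right, is a Diels-Alder reaction of an azine with an alkene.

The azine is a six-membered ring of three nitrogen atoms and three carbon atoms, running from C7 through N3, C6, C1, N5 and N9 back to C7. N9 and N5 are neighbours, and N3 lies apart from them, between C7 and C6. C7 carries a methyl group and is flanked by two ring nitrogens, N3 and N9. C6 and C1 each carry one hydrogen, and C1 has N5 on its other side. Each way round the ring from C7 to C1 passes two atoms: N3 and C6 on one side, N9 and N5 on the other.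

The double bond of the alkene joins C4 and C10. C10 is a methylene end with two hydrogens and no other group. C4 has no hydrogen and carries two groups: an acetoxy group, bound through its oxygen, and a methyl ester group, bound through its carbonyl carbon.

Two new bonds form, and each joins one partner to the other. C7-C4 closes between the ring carbon with the methyl group and the alkene carbon with the two groups. C1-C10 closes between a ring carbon with a hydrogen and the methylene end. C4-C10 drops to a single bond. In the ring, C7-N9 and C7-N3 drop to single bonds, and N5-C1 and C6-C1 drop to single bonds as well. N9-N5 rises to a double bond, and N3-C6 rises to a double bond.

All atoms of both partners stay in the product, `COC(=O)[C@:4]1(OC(C)=O)[C@:7]2(C)[N:3]=[CH:6][C@@H:1]([N:5]=[N:9]2)[CH2:10]1`. It is bicyclic, with C7 and C1 as bridgeheads linked by three two-atom bridges: N9 and N5 with a double bond between them, N3 and C6 with a double bond between them, and C4 and C10 with a single bond. C7 is bound to the methyl group, N3, N9 and C4. C4 is bound to the acetoxy group, the ester group, C7 and C10. C1 is bound to one hydrogen, C6, N5 and C10.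

Energies are electronic, at B3LYP-D3(BJ)/def2-SVP in the gas phase, counted from the complex of the two partners; how far a bond has come means the share made of its change in Wiberg bond order between the path's two ends. The barrier comes to 26.0 kcal/mol, the reaction energy to -3.9 kcal/mol. The saddle point has C7-C4 at 2.33 Å (bond order 0.29) and C1-C10 at 1.98 Å (bond order 0.48). 41%: so far, on the mean, the two forming bonds have come at the saddle point; over 210 steps of the class, computed alike, the median is 42%, and the middle eight tenths run from 39% to 44%: this step lies inside that span. Halved at the median of their reaction energies, -7.0 kcal/mol, these steps show a median of 41% at the saddle points of the more downhill half and of 43% in the other half: in this class the bonds have come less far at the saddle points of the more downhill steps; this step is of the less downhill half. Beside two other classes computed alike, from the most downhill on, each with its median reaction energy and the median of how far the bonds have come at its saddle points: 120 steps of the kind an epoxidation of an alkene by a peracid (the Prilezhaev reaction): -52.6 kcal/mol, 28%; 165 steps of the kind a hetero-Diels-Alder reaction of a heterodiene with an alkene: -29.0 kcal/mol, 35%; this step's own class, 210 steps: -7.0 kcal/mol, 42%. Eight of ten or more of the steps of this step's class keep within 3 points of its median; allow for as much on a next step of the class; less far the more downhill that next step is. For steps of this kind the more reliable ωB97M-V/def2-TZVP puts the reaction energy about 6 kcal/mol lower than B3LYP-D3(BJ)/def2-SVP does, which would make it about -10 kcal/mol for this step. At ωB97M-V/def2-TZVP the median reaction energy for this step's class would be about -13 kcal/mol in place of -7.0 kcal/mol.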